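`C=[C:7](C)[CH2:5]/[C:3](C)=[N:9]/N`

C7-N9 has to form and C5-C7 has to break in this reaction: `C=[C:7](C)[CH2:5]/[C:3](C)=[N:9]/N>>C=[C:7](C)[N:9](N)[C:3](C)=[CH2:5]`. The steps of one class all share one pattern of changing bonds between the same elements; in this step a carbon-nitrogen bond forms, a carbon-carbon bond breaks, a carbon-carbon single bond becomes a double bond and a carbon-nitrogen double bond becomes a single bond; the members are steps that start from one molecule, taken from a public data set and computed anew. For the class it counts which bonds change and which of them share an atom, nothing else in the molecule; no member has more than 10 non-hydrogen atoms.

The starting molecule is a hydrazone whose carbon chain also carries an alkene. C3 is the hydrazone carbon: it bears a methyl group and C5, and it is double-bonded to N9. N9 bears an amino group with its two hydrogens, and in the starting molecule it has no bond to C7. C5 is a methylene carbon with two hydrogens, the link between C3 and C7. C7 is the inner alkene carbon: it bears a methyl group and a double bond to a terminal methylene. In the step, C5-C7 breaks and C7-N9 forms, which puts the isopropenyl unit built on C7 onto N9. C5-C3 rises to a double bond, and C3-N9 drops to a single bond. At the saddle point the reacting atoms C3, C5, C7 and N9 form a ring of four atoms. The product is a hydrazine: N9 now bears C3, C7 and the amino group, and C5 is now a terminal methylene, double-bonded to C3.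

Both barriers count from the minimum at the reactant end of the path, at B3LYP-D3(BJ)/def2-SVP in the gas phase, with geometries and harmonic frequencies of that level; in this class one molecule passes through the saddle point. At absolute zero the vibrations still hold energy, the zero-point energy; its change up to the saddle point corrects the electronic barrier. This step's barrier goes from 70.1 kcal/mol in electronic energy to 67.6 kcal/mol with zero-point energy: by -2.5 kcal/mol. The class is counted over 281 steps: their median correction is -2.1 kcal/mol, and four in five of them fall between -3.2 kcal/mol and -1.4 kcal/mol; the step told here lies inside that range. With 2.1 kcal/mol taken off, the electronic barrier met the barrier with zero-point energy within 1.1 kcal/mol in at least four of five counted steps; the same serves for a further step of the class. The rule's answer for this step is 68.0 kcal/mol, the calculated barrier 67.6 kcal/mol; they part by 0.4 kcal/mol: inside the margin.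

How often such an estimate holds was counted on some computed cases of the class; for further cases it may hold less often.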